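The forecaster saw the two drawn reactants, `C[N:5]=[CH2:4]` and `CC(C)(N)[CH2:7][CH3:9]`, the two products, `C[NH:5][CH3:4]` and `CC(C)(N)[CH:7]=[CH2:9]`, and the list of bonds that change. It saw no number of the calculation.

What do the drawings say? C7 and C9 are neighbours in the saturated reactant, and each carries a hydrogen that is gone in the product. C7-H7 breaks and C9-H9 breaks. In their place N5-H7 forms and C4-H9 forms. C7-C9 rises to a double bond, and C4-N5 drops to a single bond. The reacting atoms C4, N5, H7, C7, C9 and H9 make up a ring of six atoms at the transition state.

How high would the barrier be? The forecaster reasoned that two unactivated bonds from carbon to hydrogen would have to be stretched with nothing polar to help. It expected the polarity of the imine to take something off the height. Attraction between the two partners should, in the forecaster's view, take off a little as well.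

Where would the two hydrogens sit? The forecaster expected H9 to stand close to C4. It pictured H7 near N5 at a distance that should be clearly stretched against a normal bond from nitrogen to hydrogen.

What look would the transition state have? The forecaster assumed a step that costs energy, and it reasoned that such a step should have its transition state shifted toward the products. It judged both hydrogens to be somewhat beyond the middle of their transfer, and it concluded that the transition state would be late.

The energies are electronic energies at B3LYP-D3/TZVP in the gas phase, each side as the set optimised it, each molecule on its own: the energies and the saddle point come from the RGD1 data set, which assigned the saddle point to this reaction with a trained classifier and reports no path followed from it at a DFT level. Ours are the bond orders (Wiberg, IAO basis) and the IAO charges, at B3LYP-D3(BJ)/def2-SVP on the set's geometries.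

What are the lengths of the forming bonds? The optimised saddle point has a C4-H9 distance of 1.42 Å at the transition state. For that bond, the forecast of 1.35 Å for C4-H9 was 0.07 Å too short, which counts as a hit. On the nitrogen side the geometry shows an N5-H7 distance of 1.23 Å. The forecast of 1.30 Å for N5-H7 was 0.07 Å too long, which counts as a hit.

What of the two breaking bonds? C9-H9 at the transition state, 1.32 Å, is shorter than C7-H7, 1.47 Å. In bond orders, the bond order of C7-H7 at the transition state, 0.37, is smaller than that of C9-H9, 0.53, and at the transition state, C7-H7 is further along than C9-H9.

How far has each of the four bonds changed? On the forming pair: C4-H9 has made 45% of its change in bond order at the transition state, and N5-H7 has made 59% of its change in bond order. For the breaking pair, C9-H9 has made 45% of its change in bond order, and C7-H7 has made 61% of its change in bond order. On average the four forming and breaking bonds stand at 53% of their change in bond order. As to the position, the blind forecast that the transition state would be late does not hold: the transition state is central.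

What do the energies come to? Between the two sides the calculation finds a reaction energy of 7.0 kcal/mol. The way back has a reverse barrier of 41.7 kcal/mol above the separate products. In the forward direction the saddle point stands at a barrier above the separate reactants that comes to 48.7 kcal/mol. The blind forecast of 62.0 kcal/mol for the barrier was 13.3 kcal/mol too high.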